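`CC(=O)N(C)[C@H]1C[C@@:1]2(C)[N:8]=[CH:5][C@@H:7]1[N:4]=[N:3]2`

On the reactant side, C1 bears a methyl group and C7 a single hydrogen, and C7 is bonded to the ring carbon that carries an amide nitrogen with a methyl and an acetyl group: `CC(=O)N(C)[C@H]1C[C@@:1]2(C)[N:8]=[CH:5][C@@H:7]1[N:4]=[N:3]2>>CC(=O)N(C)[C@H]1C[C:1](C)=[N:8][CH:5]=[CH:7]1.[N:4]#[N:3]`. As drawn, from left to right, this step is a retro-Diels-Alder loss of dinitrogen from the bicyclic adduct of an azine and an alkene.

What holds the reactant together? C1 and C7 are its two bridgehead atoms, and three bridges of two atoms each join them. One bridge is N3 and N4, doubly bonded to each other, with N3 on C1 and N4 on C7. A second is N8 and C5, also doubly bonded, with N8 on C1 and C5 on C7. The third is the methylene and the amide-bearing carbon.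

What stands on the product side? Two molecules stand there. One is dinitrogen, built from N3 and N4. The other is a six-membered ring, `CC(=O)N(C)[C@@H]1C=CN=C(C)C1`.

Which bonds are gone, and which change? C1-N3 breaks and N4-C7 breaks. No new pair of atoms is bonded on the product side. N3-N4 rises to a triple bond. C1-N8 rises to a double bond, C7-C5 rises to a double bond, and C5-N8 drops to a single bond.

The energies are electronic, in the gas phase; only the level of the energy changes: the geometries are those of B3LYP-D3(BJ)/def2-SVP; a reaction energy is the difference between the separate, relaxed molecules of the two sides. The reaction energy of this step is -39.4 kcal/mol at M06-2X/def2-TZVP, -37.2 kcal/mol at ωB97M-V/def2-TZVP: the reaction energy shifts by +2.2 kcal/mol. Within the class, over 538 counted steps, the shift has a median of +2.1 kcal/mol, eight of ten from +1.8 kcal/mol to +2.5 kcal/mol; this step, one of those counted, lies inside that span. For a further step in this class, the reaction energy at ωB97M-V/def2-TZVP is estimated as the one at M06-2X/def2-TZVP plus 2.1 kcal/mol, allowing 0.4 kcal/mol, as far as that span reaches from the median; it is the shift's spread that the margin measures: how near either level comes to the true value is another matter. Worked on this step, -39.4 kcal/mol plus 2.1 kcal/mol makes -37.3 kcal/mol; at ωB97M-V/def2-TZVP the calculation gives -37.2 kcal/mol; the difference, 0.1 kcal/mol, is inside the margin.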